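`C[CH:1]=[N+:8]=[N-:7].CC(=O)[C:5]1=[CH:3]C(=O)C=CC1=O`

The bonds to be made are C1-C3 and N7-C5, and none has to be broken outright, in `C[CH:1]=[N+:8]=[N-:7].CC(=O)[C:5]1=[CH:3]C(=O)C=CC1=O>>CC(=O)[C@@:5]12C(=O)C=CC(=O)[C@@H:3]1[C@H:1](C)[N:8]=[N:7]2`. The step drawn here, read from left to right, is a 1,3-dipolar cycloaddition of a diazo compound to an alkene.

What is the diazo partner? It is diazoethane. C1 carries a methyl group and one hydrogen and is doubly bonded to N8. N8 bears the formal positive charge and is doubly bonded to the terminal atom N7, which bears the formal negative charge.

What is the alkene partner? It is an acetyl-substituted benzoquinone, a six-membered carbon ring with two ring carbonyl groups. C3 and C5 are joined by a ring double bond. C5 carries the acetyl group and is bonded to one ring carbonyl carbon; C3 carries a hydrogen and is bonded to the other. The ring's remaining carbon-carbon double bond stands unchanged on both sides of the arrow.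

Which atoms pair up? The carbon end of the diazo group, C1, joins C3, the alkene carbon with the hydrogen. The terminal nitrogen, N7, joins C5, the alkene carbon with the acetyl group.

What becomes of the multiple bonds at the reacting atoms? C1-N8 drops to a single bond, and C3-C5 drops to a single bond. N8-N7 is drawn as a double bond on both sides of the arrow, and the formal charges are gone from the product.

What is new in the product? A ring closes through C1, C3, C5, N7 and N8, fused to the six-membered ring along C3-C5. C5 now bears N7 beside its acetyl group and has no hydrogen, C3 bears C1 and its hydrogen, and C1 bears N8, its methyl group and its hydrogen.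

Barriers from the complex of the two partners, in electronic energy, in the gas phase, on geometries optimised at B3LYP-D3(BJ)/def2-SVP. From the separated molecules this step's barrier at M06-2X/def2-TZVP reads -2.7 kcal/mol: the minus sign means that the saddle point lies below them; they first bind to a complex 8.9 kcal/mol below them, and from that complex the barriers here are counted. -1.1 kcal/mol: by so much this step's barrier moves from M06-2X/def2-TZVP, 6.2 kcal/mol, to ωB97M-V/def2-TZVP, 5.1 kcal/mol. Over 674 steps of the class, computed alike, that change has a median of -1.4 kcal/mol; its middle eight tenths run from -1.8 kcal/mol to -0.9 kcal/mol: this step lies inside that span. In eight of ten or more of these steps the class's median, added to the barrier at M06-2X/def2-TZVP, gave the barrier at ωB97M-V/def2-TZVP to within 0.5 kcal/mol: on a next step of the class computed alike allow for that much. For this step the sum is 4.8 kcal/mol and the barrier at ωB97M-V/def2-TZVP 5.1 kcal/mol: 0.3 kcal/mol apart, within the allowance; without the median added the miss is 1.1 kcal/mol; this step is itself among the 674 steps counted.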